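`CCC/[CH:4]=[CH:2]/[CH2:8][O:6][C:9]#[N:3]`

The six atoms in which the bonds change are C4, C2, C8, O6, C9 and N3, and at the transition state they form a ring of six. In the reactant `CCC/[CH:4]=[CH:2]/[CH2:8][O:6][C:9]#[N:3]` five of the ring's links are already present as bonds: C4 is joined to C2 by a double bond, C2 to the methylene carbon C8, C8 to the oxygen O6, O6 to the cyanate carbon C9, and C9 to the terminal nitrogen N3 by a triple bond. Only the link between N3 and C4 is missing. In the product `CCC[C@H:4]([CH:2]=[CH2:8])[N:3]=[C:9]=[O:6]` that link exists and the one between O6 and C8 is gone. As drawn, then, N3-C4 forms and O6-C8 breaks. Around them, C8-C2 rises to a double bond, C2-C4 drops to a single bond, C9-O6 rises to a double bond, and N3-C9 goes from a triple bond to a double bond. The propyl chain on C4 takes no part, but C4 becomes a stereocentre bearing the isocyanate group.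

The drawn structures leave several things open. Do the forming bond and the breaking bond change together or one after the other? Where on the path does the transition state lie? How high is the barrier?

Two conventions are needed for what comes next: by bond order is meant the Wiberg bond order in the IAO basis, and what follows is electronic energy at B3LYP-D3(BJ)/def2-SVP in the gas phase wherever nothing else is named, with each barrier counted from the minimum at the reactant end of the path.

At the reactant end of the path the things to look at are the distance from N3 to C4 across the ring and the state of the carbon-oxygen bond at the methylene carbon. In the calculation, 1% into the stretch of the path in which the bonds change, the electronic energy at B3LYP-D3(BJ)/def2-SVP in the gas phase stands at 6.2 kcal/mol above the minimum at the reactant end of the path; N3-C4 is 2.75 Å long (bond order 0.02), O6-C8 is 1.55 Å long (0.77).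

On the sequence of the two bonds, the calculation finds that along the path O6-C8 changes before N3-C4. The individual markers are these: O6-C8 is half changed at 26% of the stretch of the path in which the bonds change, and N3-C4 is half changed at 64% of that stretch.

The location of the saddle point can be given on the same scale: the transition state comes at 33% of that stretch. At the geometry's own level the climb comes out as a 13.3 kcal/mol barrier in electronic energy above the minimum at the reactant end of the path at B3LYP-D3(BJ)/def2-SVP in the gas phase. A single-point evaluation on the same geometries yields a 17.6 kcal/mol barrier in electronic energy above the minimum at the reactant end of the path at ωB97M-V/def2-TZVP//B3LYP-D3(BJ)/def2-SVP in the gas phase.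

What remains is the product end, where the same two distances are to be inspected again, now with N3 attached to C4 and O6 part of the isocyanate group. Here the computed path shows that 99% into the stretch of the path in which the bonds change, the electronic energy at B3LYP-D3(BJ)/def2-SVP in the gas phase stands at 15.1 kcal/mol below the minimum at the reactant end of the path; N3-C4 is 1.54 Å long (bond order 0.87), O6-C8 is 2.76 Å long (0.01).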